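At the reactant end of the path, before any bond has started to change, the two molecules are still separate. The step as drawn is `C[c:7]1[n:1][cH:4][cH:3][n:5][n:6]1.C[Se][CH:2]=[CH2:10]>>C[Se][C@@H:2]1[C@:7]2(C)[N:1]=[CH:4][C@@H:3]([N:5]=[N:6]2)[CH2:10]1`. As drawn, from left to right, this step is a Diels-Alder reaction of an azine with an alkene.

I start with what each partner brings, the way I read any pair of reagents. The azine is `C[c:7]1[n:1][cH:4][cH:3][n:5][n:6]1`, a six-membered unsaturated ring of three nitrogens and three carbons. Going round it, the ring runs C7, N1, C4, C3, N5, N6 and back to C7. N5 and N6 are neighbours, while N1 stands alone between C7 and C4. C7 carries a methyl group and has a nitrogen on each side, N1 and N6. C3 and C4 each carry one hydrogen, and C3 has N5 and C4 as its ring neighbours. C7 and C3 are separated by two atoms whichever way round the ring you count.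

The alkene is `[CH2:10]=[CH:2][Se]C`, with just two carbons in its double bond. C2 carries one hydrogen and a selenium atom, and that selenium carries a methyl group. C10 is a plain methylene end with two hydrogens.

Now the bookkeeping. Two bonds form: C7-C2 and C3-C10. The carbon that bears selenium therefore joins the ring carbon that bears the methyl group, and the methylene end joins the ring carbon that bears hydrogen. Neither molecule loses a bond outright; the rest of the change is in bond order. C2-C10 drops to a single bond. In the ring, C7-N1, C7-N6, N5-C3 and C4-C3 each drop to a single bond. N1-C4 rises to a double bond, and N6-N5 rises to a double bond.

The product is `C[Se][C@H:2]1[CH2:10][C@H:3]2[CH:4]=[N:1][C@:7]1(C)[N:6]=[N:5]2`, a bicyclic compound. C7 and C3 are its bridgeheads, joined by three bridges of two atoms each: N1 and C4, N6 and N5, C2 and C10. C7 now carries four non-hydrogen groups: the methyl group, N1, N6 and C2. C3 keeps its hydrogen and has C10 as a new neighbour. The selenium group stays on C2, right next to the methyl-bearing C7.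

How far a bond has come means the share that it has made of its change in Wiberg bond order between the path's two ends; energies are electronic, at B3LYP-D3(BJ)/def2-SVP, in the gas phase, counted from the complex of the two partners. 25.2 kcal/mol up to the saddle point, -6.4 kcal/mol from end to end of the path. The saddle point in numbers: C7-C2 2.31 Å (bond order 0.31) and C3-C10 2.00 Å (bond order 0.48). There the two forming bonds have come 42% of their way on the mean; in its class, 210 steps computed alike, the median is 42% and eight of ten lie between 39% and 44%: this step lies inside that span. Halved at the median of their reaction energies, -7.0 kcal/mol, these steps show a median of 41% at the saddle points of the more downhill half and of 43% in the other half: in this class the bonds have come less far at the saddle points of the more downhill steps; this step is of the less downhill half. Its class beside two others computed alike, in the order of their median reaction energies; each gives that median and the median of how far the bonds have come at the saddle points: a 1,3-dipolar cycloaddition of a sulfine (a thiocarbonyl oxide) to an alkyne, 405 steps: -57.5 kcal/mol, 30%; a Wolff rearrangement, 90 steps: -23.2 kcal/mol, 40%; this step's class, 210 steps: -7.0 kcal/mol, 42%. Within 3 points of the median of this step's class: there lie eight of ten or more of its steps, and so much a next step of the class has to allow for; less far the more downhill that next step is. With the geometries unchanged, a better level, ωB97M-V/def2-TZVP, gives this step a reaction energy of -12.4 kcal/mol. At ωB97M-V/def2-TZVP the median reaction energy for this step's class would be about -13 kcal/mol in place of -7.0 kcal/mol. At ωB97M-V/def2-TZVP the median reaction energy for the 1,3-dipolar cycloaddition of a sulfine to an alkyne would be about -50 kcal/mol in place of -57.5 kcal/mol. At ωB97M-V/def2-TZVP the median reaction energy for the Wolff rearrangement would be about -33 kcal/mol in place of -23.2 kcal/mol.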